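The groups next to the metal come first, in this step:

`COc1cc(C(C)C)c([C:2](CSc2ccccn2)=[O:3])cc1C.[RuH2:6]<-1<-2(<-[NH:4](CC[P]2(C(C)C)C(C)C)CC[P]1(C(C)C)C(C)C)<-[C-]#[O+]>>COc1cc(C(C)C)c([C@H:2](CSc2ccccn2)[O-:3])cc1C.[RuH+:6]<-1<-2(<-[P](C(C)C)(C(C)C)CC[NH:4]2CC[P]1(C(C)C)C(C)C)<-[C-]#[O+]`

In the starting complex Ru6 carries carbon monoxide and an amine pincer with two diisopropylphosphino arms. Ru6 also holds H6 and a second hydride, and the amine nitrogen N4 carries H4. The partner is an aryl ketone, with O3 on C2 and a pyridyl thioether arm on that same carbon; its ring carries methoxy, methyl and isopropyl groups, the isopropyl group ortho to C2. In the drawing an arrow marks a bond for which the ligand gives both electrons. The structures and energies stem from OrbMol v2 (a neural network potential). At the start the two molecules make up one complex. The step is the shift of a hydride from a pincer complex of ruthenium to a carbonyl group, as far as the ion pair. As drawn, C2-H6 forms while Ru6-H6 breaks.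

The forecaster saw the drawing, the kind of step, the method and a note on the starting form, but no number. The forecaster reasoned that the hydrides opposite each other on Ru6 weakened each other's hold, leaving H6 unusually rich in electrons and loosely held. It judged that the electron-rich pincer added to this push while the carbon monoxide withdrew only modestly, and it expected an easy transfer to C2. It also expected H4, beside the departing hydride, to hold O3 by a hydrogen bond as charge built there, easing the saddle point and keeping the alkoxide against the cation. Against this it weighed the ortho isopropyl group, which it judged to crowd C2 and twist the ring, and the methoxy donor, partly offset by the sulfur-bearing side chain. It reasoned that separating charge in the gas phase was costly and left an open site on the metal, and that the close contact won much of this back, leaving the step slightly uphill. It expected a modest barrier and a saddle point slightly early to central, with C2-H6 still long and Ru6-H6 only moderately stretched.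

The calculation gave this picture. C2-H6 is 1.60 Å in the transition structure, and on C2-H6 at the saddle the forecaster offered 1.58 Å, which is 0.02 Å too short. Ru6-H6 is 1.77 Å at the saddle, and on Ru6-H6 at the saddle point the forecaster said 1.84 Å, which is 0.07 Å too long. O3···H4 is 1.84 Å in the transition state, and N4-H4 reads 1.03 Å in the transition state. O3-C2 comes to 1.25 Å in the transition state, and Ru6-N4 is 2.18 Å at the saddle point. At the transition state the angle Ru6-H6-C2 comes to 148°, and at the saddle point the angle N4-H4-O3 comes to 153°. At the end H4 is still on N4 and holds O3, and the two ions lie together as a pair, and at the end H6 still bridges to Ru6, though no bond is drawn. No bond lengths are given for the start and the end, as too few were checked.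

Now the energies. OrbMol v2 imitates ωB97M-V/def2-TZVPD, and a small network trained at that level on similar steps corrected its electronic energies. Zero-point energy is not part of the electronic energies, and a hydrogen moves in this step. Gas-phase electronic energy is meant, counted from the starting form. This step has an 8.4 kcal/mol barrier. Only one starting conformer and arrangement of the partners was followed. On the barrier the forecaster gave 10.0 kcal/mol, which is 1.6 kcal/mol too high. Counted from the start, the final form is 5.6 kcal/mol higher, and on the end minus the start the forecaster gave 4.0 kcal/mol, which is 1.6 kcal/mol too low. One barrier of the step, forward or back, lies near the error of the method.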